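Question: for the cleavage `O=[C:4]1[O:6][C:7](=O)[O:3]1>>O=[C:4]=[O:3].O=[C:7]=[O:6]`, how high is the barrier, and how does the number move when the geometries are kept and the level of theory is changed?

Two bonds have to go: C4-O6 breaks and C7-O3 breaks. No new bond forms between any pair of atoms. The reactant `O=[C:4]1[O:6][C:7](=O)[O:3]1` is a ring of four atoms in which the carbons C4 and C7 alternate with the oxygens O3 and O6, and each of the two carbons carries a further, doubly bonded oxygen outside the ring. The two bonds that break lie opposite each other in this ring. What stays of the ring are the two remaining edges: C4-O3 rises to a double bond, and C7-O6 rises to a double bond. Each carbon thus ends with two doubly bonded oxygens, and the products are two identical molecules, `O=C=O` and `O=C=O`. At the saddle point the reacting atoms C4, O6, C7 and O3 form a ring of four atoms.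

The structures tell which bonds change; they tell nothing about the height of the climb. Two things are open. What does the barrier come to at each of the levels applied to this saddle point? And how does the reaction energy come out at each? For the energies, the level is B3LYP-D3(BJ)/def2-SVP in the gas phase and the energies are given in electronic energy, unless something else is named; a barrier is counted from the minimum at the reactant end of the path.

On the barriers the calculation gives one value for each of three levels: with the saddle point and the minima on both sides kept as optimised at B3LYP-D3(BJ)/def2-SVP, the barrier in electronic energy above the minimum at the reactant end of the path in the gas phase comes to 11.2 kcal/mol at B3LYP/def2-SVP, 13.2 kcal/mol at ωB97M-V/def2-TZVP and 10.9 kcal/mol at B3LYP-D3(BJ)/def2-SVP.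

Next come the reaction energies, one after another. The calculation gives a reaction energy of -44.9 kcal/mol in electronic energy between the minima at the two ends of the path at B3LYP/def2-SVP//B3LYP-D3(BJ)/def2-SVP in the gas phase. Then it gives a reaction energy of -44.5 kcal/mol in electronic energy between the minima at the two ends of the path at B3LYP-D3(BJ)/def2-SVP in the gas phase. Finally it yields a reaction energy of -42.2 kcal/mol in electronic energy between the minima at the two ends of the path at ωB97M-V/def2-TZVP//B3LYP-D3(BJ)/def2-SVP in the gas phase.

There remain the shifts of the barrier. The calculation finds that at B3LYP-D3(BJ)/def2-SVP, in electronic energy, the D3(BJ) dispersion term moves the barrier, counted from the minimum at the reactant end of the path, by 0.3 kcal/mol, which counts as about the same. It also finds that going from B3LYP-D3(BJ)/def2-SVP to ωB97M-V/def2-TZVP//B3LYP-D3(BJ)/def2-SVP, in electronic energy in the gas phase, raises the barrier, counted from the minimum at the reactant end of the path, by 2.3 kcal/mol.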